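`COC(=O)[CH:9]=[N+:8]=[N-:2].C[C:5]#[C:3]c1ccccn1`

Let us draw the ring of five atoms in which the bonds change and walk round it: C9, N8, N2, C5, C3, and back to C9. Here is the whole reaction as drawn, with those labels on the atoms: `COC(=O)[CH:9]=[N+:8]=[N-:2].C[C:5]#[C:3]c1ccccn1>>COC(=O)[C@@H:9]1[N:8]=[N:2][C:5](C)=[C:3]1c1ccccn1`.

As drawn, from left to right, this step is a 1,3-dipolar cycloaddition of a diazo compound to an alkyne.

Take the two molecules one at a time. In the diazo compound, C9 carries one hydrogen and the ester group, and a chain of two nitrogens hangs from it: N8 is bonded to C9, and N2 stands at the open end of the chain. As drawn, N8 bears the positive formal charge and N2 the negative one. In the alkyne, C5 carries a methyl group, and C3 carries a pyridine ring, joined through the ring carbon next to the ring nitrogen.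

Now we go to the right-hand side of the arrow. Two bonds form, C9-C3 and N2-C5, and these close the ring. C9-N8 drops to a single bond. The triple bond C3-C5 stands in the ring as a double bond, with the methyl group on C5 and the pyridine ring on C3. C9 holds on to its ester group and its hydrogen, and it is now a ring carbon bonded to both N8 and C3.

We want to follow these atoms along the path, so we fix our terms. As for energies, unless something else is named, an energy here is an electronic energy at B3LYP-D3(BJ)/def2-SVP in the gas phase and a barrier is counted from the complex of the two partners. As for bonds, bond orders are Wiberg bond orders in the IAO basis.

The two distances to watch are C9-C3 and N2-C5, the two bonds that the right-hand drawing has and the left-hand drawing lacks. 24% of the way along the stretch of the path in which the bonds change, the electronic energy at B3LYP-D3(BJ)/def2-SVP in the gas phase lies 22.0 kcal/mol above the complex of the two partners; C9-C3 measures 2.33 Å (bond order 0.19), N2-C5 measures 2.32 Å (0.19).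

How high does the path go? The calculation arrives at a barrier that comes to 23.3 kcal/mol above the complex of the two partners, in electronic energy at B3LYP-D3(BJ)/def2-SVP in the gas phase. Beside it stands a barrier that comes to 25.0 kcal/mol above the complex of the two partners, in electronic energy at ωB97M-V/def2-TZVP//B3LYP-D3(BJ)/def2-SVP in the gas phase.

Where does the transition state lie? 34% of the stretch of the path in which the bonds change lies before the transition state.

And how far have the bond changes come there? Judged by how far the bond changes have come at the transition state, 29% on average (under 40% early, over 60% late), the transition state is early; the per cent of the stretch says where it lies on the way, which is another measure.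

The path runs in one stage.

We turn back to C9-C3 and N2-C5 on the far side of the transition state. 75% of the way along the stretch of the path in which the bonds change, the electronic energy at B3LYP-D3(BJ)/def2-SVP in the gas phase lies 4.3 kcal/mol below the complex of the two partners; C9-C3 measures 1.72 Å (bond order 0.84), N2-C5 measures 1.79 Å (0.80).

From the point at 75% of that stretch the energy has 35.0 kcal/mol yet to fall to the minimum at the product end of the path.

The whole step comes out with a reaction energy that comes to -39.3 kcal/mol between the minima at the two ends of the path, in electronic energy at B3LYP-D3(BJ)/def2-SVP in the gas phase.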